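The forecaster thought at once that this step should be costly. The reactant `N[C:7](=[O:8])N[CH2:1][CH2:2][OH:6]` carries a hydroxyethyl chain on one nitrogen of a urea, and the products are `[CH2:2]=[O:6]` and the three-membered ring `N[C@@:7]1([OH:8])[CH2:1]N1`. Four bonds change as drawn. C1-C2 breaks, and C7-C1 forms, so C7, C1 and the nitrogen between them close a ring of three atoms. O6-H6 breaks and O8-H6 forms, which moves the hydroxyl hydrogen onto the oxygen of the former carbonyl group. The reacting atoms H6, O6, C2, C1, C7 and O8 make up a ring of six atoms at the transition state.

The forecaster reasoned that making C7 tetrahedral would destroy the amide-like delocalisation of the urea. It reasoned that a strong carbon-carbon bond would be traded for a weaker bond inside a small ring. The forecaster judged that lone-pair donation from the amino group on C7 could soften these costs, but it thought that this help would not offset them. The barrier was therefore expected to lie well above that of a simple hydrogen shift. The forecaster held that the reaction would run strongly uphill, so the transition state should sit late on the path. In such a transition state H6 was expected to have travelled the greater part of its way, with its old bond to O6 clearly stretched and its new bond to O8 already short.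

The geometry comes next. The calculation gives a saddle point with C7-C1 at 1.92 Å and O8-H6 at 1.03 Å and C1-C2 at 2.30 Å and O6-H6 at 1.50 Å at the transition state, and with a single imaginary frequency of 481i cm-1. For the hydrogen the reference values are an O6-H6 distance of 0.98 Å at the reactant end of the path and an O8-H6 distance of 0.97 Å at the product end of the path. To follow how far each bond has gone, a convention is needed: the bond orders are of Wiberg's kind, in the IAO basis and the charges are IAO charges, at B3LYP-D3(BJ)/def2-SVP. For the hydrogen transfer the calculation finds that O6-H6 stands at 80% of its change in bond order at the transition state, and that O8-H6 stands at 78% of its change in bond order. On the carbon skeleton, C1-C2 stands at 64% of its change in bond order, while C7-C1 stands at 40% of its change in bond order. As for the sequence, along the path C7-C1 lags behind C1-C2, and along the path O6-H6 and O8-H6 change together. Over the whole set, on average the four forming and breaking bonds stand at 66% of their change in bond order at the transition state.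

The energies need their convention as well: barriers are counted from the minimum at the reactant end of the path; unless something else is named they are given in electronic energy, in the gas phase, at ωB97M-V/def2-TZVP//B3LYP-D3(BJ)/def2-SVP. The calculation gives a barrier of 89.4 kcal/mol in electronic energy above the minimum at the reactant end of the path at ωB97M-V/def2-TZVP//B3LYP-D3(BJ)/def2-SVP in the gas phase. Across the step it gives a reaction energy of 60.4 kcal/mol in electronic energy between the minima at the two ends of the path at ωB97M-V/def2-TZVP//B3LYP-D3(BJ)/def2-SVP in the gas phase.

The guesses can now be taken one by one. On the height of the climb, the blind forecast of 72.0 kcal/mol for the barrier in electronic energy above the minimum at the reactant end of the path at ωB97M-V/def2-TZVP//B3LYP-D3(BJ)/def2-SVP in the gas phase came out 17.4 kcal/mol too low. On the place of the saddle point along the path, the blind forecast that the transition state would be late holds: this is a late transition state. On the new bond to hydrogen, the blind forecast of 1.10 Å for O8-H6 at the transition state came out 0.07 Å too long, which counts as a hit. On the old bond to hydrogen, the forecast of 1.35 Å for O6-H6 came out 0.15 Å too short, which counts as a hit.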